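When I am asked how high the barrier of this step is, which number do I give?

Look at the drawing first: `[cH:1]1[cH:5][n:11][n:9][cH:3][n:7]1.C[Se][CH:10]=[CH2:8]>>C[Se][C@H:10]1[C@@H:3]2[N:9]=[N:11][C@@H:5]([CH:1]=[N:7]2)[CH2:8]1`. In the six-membered ring, C3 lies between N7 and N9, and C5 lies between C1 and N11. On the alkene, C10 carries the methylselenyl group and C8 is the bare methylene end. Two bonds form, C3-C10 and C5-C8. C8-C10 drops to a single bond, while N11-N9 and C1-N7 each rise to a double bond. The step drawn here, read from left to right, is a Diels-Alder reaction of an azine with an alkene.

From these structures one would expect the three ring nitrogens to lower the acceptor orbital of the ring. The forecaster reasoned that the methylselenyl group would raise the donor orbital of the alkene. It expected a small frontier-orbital gap from that pairing. The forecaster judged that spending the pi system of the ring would raise the cost. The forecaster reasoned that two new carbon-carbon sigma bonds would replace two pi bonds and release energy. It expected that destroying the ring and building the bicycle would cancel part of that gain. The forecaster concluded that the step should be downhill on balance.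

Numbers need a convention: the level is ωB97M-V/def2-TZVP//B3LYP-D3(BJ)/def2-SVP in the gas phase and the energies are given in electronic energy, unless something else is named; a barrier is counted from the separated molecules. On that footing the calculation gives a barrier of 20.4 kcal/mol in electronic energy above the separated molecules at ωB97M-V/def2-TZVP//B3LYP-D3(BJ)/def2-SVP in the gas phase. As to the height of the climb, the blind forecast of 24.0 kcal/mol for the barrier in electronic energy above the separated molecules at ωB97M-V/def2-TZVP//B3LYP-D3(BJ)/def2-SVP in the gas phase lies 3.6 kcal/mol over the calculated value.

What if you start from the minimum at the reactant end of the path, where the two partners form a complex? Then the answer is a barrier of 24.6 kcal/mol in electronic energy above the complex of the two partners at ωB97M-V/def2-TZVP//B3LYP-D3(BJ)/def2-SVP in the gas phase.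

Now keep the geometries and change the method. The barrier in electronic energy above the separated molecules in the gas phase, always with the saddle point and the minima on both sides as optimised at B3LYP-D3(BJ)/def2-SVP, comes to 16.5 kcal/mol at B3LYP-D3(BJ)/def2-SVP, 15.7 kcal/mol at PBE0-D3(BJ)/def2-TZVP, 19.8 kcal/mol at ωB97X-D/def2-SVP and 20.4 kcal/mol at ωB97M-V/def2-TZVP. Measured from the geometry's own level, in electronic energy in the gas phase, the change from B3LYP-D3(BJ)/def2-SVP to ωB97X-D/def2-SVP//B3LYP-D3(BJ)/def2-SVP raises the barrier, counted from the separated molecules, by 3.3 kcal/mol, and in electronic energy in the gas phase, the change from B3LYP-D3(BJ)/def2-SVP to PBE0-D3(BJ)/def2-TZVP//B3LYP-D3(BJ)/def2-SVP moves the barrier, counted from the separated molecules, by 0.8 kcal/mol, which counts as about the same.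

Then comes the medium. With toluene, going from the gas phase to a conductor-like polarizable continuum model of toluene at B3LYP-D3(BJ)/def2-SVP, in electronic energy, moves the barrier, counted from the separated molecules, by 0.4 kcal/mol, which counts as about the same, and going from the gas phase to the SMD (solvation model based on density) continuum model of toluene at B3LYP-D3(BJ)/def2-SVP, in electronic energy, raises the barrier, counted from the separated molecules, by 1.4 kcal/mol. With acetonitrile, going from the gas phase to a conductor-like polarizable continuum model of acetonitrile at B3LYP-D3(BJ)/def2-SVP, in electronic energy, moves the barrier, counted from the separated molecules, by 0.6 kcal/mol, which counts as about the same, and going from the gas phase to the SMD (solvation model based on density) continuum model of acetonitrile at B3LYP-D3(BJ)/def2-SVP, in electronic energy, moves the barrier, counted from the separated molecules, by 1.0 kcal/mol, which counts as about the same.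

Where does the step lead? The path ends with a reaction energy in electronic energy between the minima at the two ends of the path at ωB97M-V/def2-TZVP//B3LYP-D3(BJ)/def2-SVP in the gas phase that comes to -13.3 kcal/mol. The geometry's own level has a reaction energy in electronic energy between the minima at the two ends of the path at B3LYP-D3(BJ)/def2-SVP in the gas phase that comes to -7.2 kcal/mol. The two sides as free molecules show a reaction energy in electronic energy between the separate, relaxed molecules of the two sides at ωB97M-V/def2-TZVP//B3LYP-D3(BJ)/def2-SVP in the gas phase that comes to -17.7 kcal/mol. The blind forecast of -21.0 kcal/mol for the reaction energy in electronic energy between the separate, relaxed molecules of the two sides at ωB97M-V/def2-TZVP//B3LYP-D3(BJ)/def2-SVP in the gas phase lies 3.3 kcal/mol under the calculated value.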